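The ring of reacting atoms at the saddle point of `[N-:5]=[N+:4]=[O:2].COc1ccc([C:7]#[CH:1])cc1>>COc1ccc(-[c:7]2[n:5][n:4][o:2][cH:1]2)cc1` holds five atoms: O2, N4 and N5 of nitrous oxide, and C1 and C7 of the alkyne. The step drawn here, read from left to right, is a 1,3-dipolar cycloaddition of nitrous oxide to an alkyne. In the drawing, O2 and N5 are the two ends of a three-atom chain with N4 between them, C1 carries the hydrogen of the alkyne, and C7 carries the methoxyphenyl group. Two new bonds, O2-C1 and N5-C7, tie the ends of the chain to the two alkyne carbons. O2-N4, N4-N5 and C1-C7 remain as ring bonds of the drawn product.

The saddle point and the minima on both sides were optimised at B3LYP-D3(BJ)/def2-SVP in the gas phase, and every other level named below is a single point on those same geometries. A barrier for this step exists only as a barrier at some level. How high does the saddle point stand at the level of its own geometry? What do the other levels give on the same structures? How far does each value lie from the first one? Unless the sentence names something else, read every energy as electronic energy at B3LYP-D3(BJ)/def2-SVP in the gas phase and every barrier as measured from the separated molecules.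

The reference value in the calculation is a barrier of 24.2 kcal/mol in electronic energy above the separated molecules at B3LYP-D3(BJ)/def2-SVP in the gas phase. Staying with one functional and changing the basis set, the value on the same geometries comes to a barrier of 27.6 kcal/mol in electronic energy above the separated molecules at B3LYP-D3(BJ)/def2-TZVP//B3LYP-D3(BJ)/def2-SVP in the gas phase. A second functional on the first basis set gives a barrier of 24.7 kcal/mol in electronic energy above the separated molecules at PBE0-D3(BJ)/def2-SVP//B3LYP-D3(BJ)/def2-SVP in the gas phase. On the second basis set, that functional yields a barrier of 27.3 kcal/mol in electronic energy above the separated molecules at PBE0-D3(BJ)/def2-TZVP//B3LYP-D3(BJ)/def2-SVP in the gas phase. A third functional, again on the first basis set, brings a barrier of 28.8 kcal/mol in electronic energy above the separated molecules at ωB97X-D/def2-SVP//B3LYP-D3(BJ)/def2-SVP in the gas phase. The last single point, with its own functional and its own basis set, stands at a barrier of 27.9 kcal/mol in electronic energy above the separated molecules at M06-2X/6-31G(d)//B3LYP-D3(BJ)/def2-SVP in the gas phase.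

Now the reaction energies, on the same geometries and in the same sequence of levels. The reference here is a reaction energy of -44.5 kcal/mol in electronic energy between the separate, relaxed molecules of the two sides at B3LYP-D3(BJ)/def2-SVP in the gas phase, and the second basis set brings a reaction energy of -38.7 kcal/mol in electronic energy between the separate, relaxed molecules of the two sides at B3LYP-D3(BJ)/def2-TZVP//B3LYP-D3(BJ)/def2-SVP in the gas phase. The second functional contributes a reaction energy of -50.6 kcal/mol in electronic energy between the separate, relaxed molecules of the two sides at PBE0-D3(BJ)/def2-SVP//B3LYP-D3(BJ)/def2-SVP in the gas phase on the first basis set. On the second basis set it contributes a reaction energy of -46.8 kcal/mol in electronic energy between the separate, relaxed molecules of the two sides at PBE0-D3(BJ)/def2-TZVP//B3LYP-D3(BJ)/def2-SVP in the gas phase. The third functional gives a reaction energy of -48.1 kcal/mol in electronic energy between the separate, relaxed molecules of the two sides at ωB97X-D/def2-SVP//B3LYP-D3(BJ)/def2-SVP in the gas phase. The last single point gives a reaction energy of -51.0 kcal/mol in electronic energy between the separate, relaxed molecules of the two sides at M06-2X/6-31G(d)//B3LYP-D3(BJ)/def2-SVP in the gas phase.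

How far, then, does each single point lie from the reference barrier? Within one functional, going from B3LYP-D3(BJ)/def2-SVP to B3LYP-D3(BJ)/def2-TZVP//B3LYP-D3(BJ)/def2-SVP, in electronic energy in the gas phase, raises the barrier, counted from the separated molecules, by 3.4 kcal/mol. For the second functional on the first basis set, going from B3LYP-D3(BJ)/def2-SVP to PBE0-D3(BJ)/def2-SVP//B3LYP-D3(BJ)/def2-SVP, in electronic energy in the gas phase, moves the barrier, counted from the separated molecules, by 0.5 kcal/mol: the two values count as about the same. On the second basis set, going from B3LYP-D3(BJ)/def2-SVP to PBE0-D3(BJ)/def2-TZVP//B3LYP-D3(BJ)/def2-SVP, in electronic energy in the gas phase, raises the barrier, counted from the separated molecules, by 3.1 kcal/mol. For the third functional, going from B3LYP-D3(BJ)/def2-SVP to ωB97X-D/def2-SVP//B3LYP-D3(BJ)/def2-SVP, in electronic energy in the gas phase, raises the barrier, counted from the separated molecules, by 4.6 kcal/mol. And for the last single point, going from B3LYP-D3(BJ)/def2-SVP to M06-2X/6-31G(d)//B3LYP-D3(BJ)/def2-SVP, in electronic energy in the gas phase, raises the barrier, counted from the separated molecules, by 3.7 kcal/mol.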